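`N#CC[N:5]=[N+:9]=[N-:8].Fc1cc(F)cc([C:4]#[CH:2])c1`

Notes for later. Two bonds have to be made, N5-C4 and N8-C2, and as drawn no bond is cut: `N#CC[N:5]=[N+:9]=[N-:8].Fc1cc(F)cc([C:4]#[CH:2])c1>>N#CC[n:5]1[n:9][n:8][cH:2][c:4]1-c1cc(F)cc(F)c1`. Read the ends off the structures. N5 is the azide nitrogen that carries the methylene group with the cyano group on it. N9 sits in the middle with the formal positive charge, and N8 is the terminal nitrogen with the formal negative charge. On the alkyne, C4 carries the aryl ring with its two fluorines, C2 carries the hydrogen, and a triple bond joins the two. N5 and C4 end up as neighbours, so the methylene group and the aryl ring stand on adjacent atoms of the new ring. The product has a five-membered ring of three nitrogens and two carbons.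

As drawn, from left to right, this step is a 1,3-dipolar cycloaddition of an azide to an alkyne.

What I want pinned down is what "the barrier" means for this one saddle point. What is the number, and counted from where? How far does it move when the same structures go to another level? What happens to it in a continuum solvent?

Energies are given in electronic energy at ωB97M-V/def2-TZVP//B3LYP-D3(BJ)/def2-SVP in the gas phase and a barrier is counted from the separated molecules, unless something else is named. For this saddle point the calculation gives a barrier of 17.7 kcal/mol above the separated molecules, in electronic energy at ωB97M-V/def2-TZVP//B3LYP-D3(BJ)/def2-SVP in the gas phase. Keep that as the reference figure.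

Now the level of theory, with nothing moved in the structures. With the saddle point and the minima on both sides kept as optimised at B3LYP-D3(BJ)/def2-SVP, the barrier in electronic energy above the separated molecules in the gas phase comes to 11.8 kcal/mol at B3LYP-D3(BJ)/def2-SVP, 15.6 kcal/mol at B3LYP-D3(BJ)/def2-TZVP, 19.6 kcal/mol at ωB97X-D/def2-TZVP and 17.7 kcal/mol at ωB97M-V/def2-TZVP. Two of those gaps are worth writing out, each against the geometry's own level. In electronic energy in the gas phase, the change from B3LYP-D3(BJ)/def2-SVP to B3LYP-D3(BJ)/def2-TZVP//B3LYP-D3(BJ)/def2-SVP raises the barrier, counted from the separated molecules, by 3.8 kcal/mol. In electronic energy in the gas phase, the change from B3LYP-D3(BJ)/def2-SVP to ωB97X-D/def2-TZVP//B3LYP-D3(BJ)/def2-SVP raises the barrier, counted from the separated molecules, by 7.8 kcal/mol.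

Last come the continuum solvents, two models for each of two solvents. Take the first solvent in its two models. Going from the gas phase to a conductor-like polarizable continuum model of acetonitrile at B3LYP-D3(BJ)/def2-SVP, in electronic energy, raises the barrier, counted from the separated molecules, by 2.4 kcal/mol. Going from the gas phase to the SMD (solvation model based on density) continuum model of acetonitrile at B3LYP-D3(BJ)/def2-SVP, in electronic energy, raises the barrier, counted from the separated molecules, by 1.4 kcal/mol. Same two models, other solvent. Going from the gas phase to a conductor-like polarizable continuum model of toluene at B3LYP-D3(BJ)/def2-SVP, in electronic energy, raises the barrier, counted from the separated molecules, by 1.4 kcal/mol. Going from the gas phase to the SMD (solvation model based on density) continuum model of toluene at B3LYP-D3(BJ)/def2-SVP, in electronic energy, moves the barrier, counted from the separated molecules, by 0.4 kcal/mol: the two values count as about the same.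

Where does the step lead? The path ends with a reaction energy of -67.4 kcal/mol between the minima at the two ends of the path, in electronic energy at ωB97M-V/def2-TZVP//B3LYP-D3(BJ)/def2-SVP in the gas phase. It also has a reaction energy of -66.3 kcal/mol between the minima at the two ends of the path, in electronic energy at B3LYP-D3(BJ)/def2-SVP in the gas phase.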